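On the left of `[CH3:6][OH:7].COc1cccc(/[CH:5]=[N:1]/C)c1>>[CH2:6]=[O:7].COc1cccc([CH2:5][NH:1]C)c1` stand two molecules: methanol, whose carbon C6 bears three hydrogens, H6 among them, and whose oxygen O7 bears H7, and an imine, whose carbon C5 bears one hydrogen and a benzene ring and whose nitrogen N1 bears a methyl group. As drawn, from left to right, this step is an uncatalysed transfer of two hydrogens from an alcohol to an imine. The alcohol carries no substituent beyond its hydrogens: C6 and O7 are its two heavy atoms, and both are reacting atoms. In the imine, C5 and N1 are joined by a double bond, drawn with the benzene ring and the methyl group on opposite sides of it. The six-membered ring carries a methoxy group in the meta position relative to the ring carbon that holds C5. Neither the ring, the methoxy group nor the methyl group has a bond among those that change. H6 passes from carbon to carbon: H6-C6 breaks and H6-C5 forms. H7 passes from oxygen to nitrogen: O7-H7 breaks and H7-N1 forms. These two hydrogens are the sole atoms that pass from one molecule to the other. C6-O7 rises to a double bond, and C5-N1 drops to a single bond. The new molecules are formaldehyde, `[CH2:6]=[O:7]`, with two hydrogens on C6, and the amine `C[NH:1][CH2:5]c1cccc(OC)c1`, whose C5 bears two hydrogens and whose N1 bears the former H7 beside the methyl group.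

Geometries from B3LYP-D3(BJ)/def2-SVP; on them electronic energies in the gas phase, barriers from the separated molecules. This step's barrier is 20.5 kcal/mol at B3LYP-D3(BJ)/def2-SVP and 25.9 kcal/mol at B3LYP-D3(BJ)/def2-TZVP: it moves by +5.4 kcal/mol. For that change the class's median is +5.8 kcal/mol over 62 steps computed alike; eight of ten lie between +5.1 kcal/mol and +6.8 kcal/mol; this step lies inside that span. In eight of ten or more of these steps the class's median, added to the barrier at B3LYP-D3(BJ)/def2-SVP, gave the barrier at B3LYP-D3(BJ)/def2-TZVP to within 1.0 kcal/mol: on a next step of the class computed alike allow for that much. For this step too the sum came within the allowance: 26.3 kcal/mol, 0.4 kcal/mol from its barrier at B3LYP-D3(BJ)/def2-TZVP; taken as it is, the barrier at B3LYP-D3(BJ)/def2-SVP misses that at B3LYP-D3(BJ)/def2-TZVP by 5.4 kcal/mol; this step is one of the 62 steps counted.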